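In `CC(=O)[C:7](C)=[N+:6]=[N-:3]`, C7 carries a methyl group and an acetyl group and is joined to N6, the central nitrogen of a chain that ends in N3. In `COC(=O)[C:8]#[N:2]`, C8 carries the ester group and is joined to N2 by a triple bond. The step as drawn is `CC(=O)[C:7](C)=[N+:6]=[N-:3].COC(=O)[C:8]#[N:2]>>COC(=O)[C:8]1=[N:2][N:3]=[N:6][C@:7]1(C)C(C)=O`.

As drawn, from left to right, this step is a 1,3-dipolar cycloaddition of a diazo compound to a cyano group.

What has to change can be read off the drawing. Two bonds form, C7-C8 and N3-N2, and the product holds a ring of five atoms: C7, N6, N3, N2 and C8. C8-N2 drops from a triple to a double bond, C7-N6 drops to a single bond, and C7 ends up with four single bonds.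

The drawing stops there. How high is the saddle point between these two ends? And when somebody quotes "the barrier", which number is meant? A sceptic asks three things of any such figure: what kind of energy it is, where it is counted from, and how it was obtained. A fourth question is what each further term does to the figure.

The terms have to be fixed before any number can be weighed: energies are given in electronic energy at ωB97M-V/def2-TZVP//B3LYP-D3(BJ)/def2-SVP in the gas phase and a barrier is counted from the separated molecules, unless something else is named. On that footing, the saddle point presents a 16.4 kcal/mol barrier at ωB97M-V/def2-TZVP//B3LYP-D3(BJ)/def2-SVP in the gas phase, in electronic energy, above the separated molecules.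

Does that figure survive the zero-point term? With this term, the same saddle point carries a 17.3 kcal/mol barrier at ωB97M-V/def2-TZVP//B3LYP-D3(BJ)/def2-SVP in the gas phase, in electronic energy with zero-point energy, above the separated molecules. Going from electronic energy to electronic energy with zero-point energy at B3LYP-D3(BJ)/def2-SVP in the gas phase moves the barrier, counted from the separated molecules, by 0.9 kcal/mol: the two values count as about the same.

The next kind needs a word of definition. The enthalpy of activation is the difference in enthalpy between the transition state and the starting molecules. For this quantity, the calculation reports a 16.7 kcal/mol barrier at ωB97M-V/def2-TZVP//B3LYP-D3(BJ)/def2-SVP in the gas phase, in enthalpy, above the separated molecules. Going from electronic energy to enthalpy at B3LYP-D3(BJ)/def2-SVP in the gas phase moves the barrier, counted from the separated molecules, by 0.3 kcal/mol: the two values count as about the same.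

Does the number stay put once free energy is the measure? Here the saddle point stands at a 30.8 kcal/mol barrier at ωB97M-V/def2-TZVP//B3LYP-D3(BJ)/def2-SVP in the gas phase, in free energy (harmonic, 1 atm), above the separated molecules. Going from electronic energy to free energy (harmonic, 1 atm) at B3LYP-D3(BJ)/def2-SVP in the gas phase raises the barrier, counted from the separated molecules, by 14.4 kcal/mol.

How much hangs on the handling of the low modes? That choice is worth checking on its own. The scheme after Grimme brings a 31.3 kcal/mol barrier at ωB97M-V/def2-TZVP//B3LYP-D3(BJ)/def2-SVP in the gas phase, in free energy (low modes after Grimme, 1 atm), above the separated molecules.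

One choice remains open: the standard state. Changing it gives a 28.9 kcal/mol barrier at ωB97M-V/def2-TZVP//B3LYP-D3(BJ)/def2-SVP in the gas phase, in free energy (harmonic, 1 M), above the separated molecules, and with the Grimme scheme a 29.5 kcal/mol barrier at ωB97M-V/def2-TZVP//B3LYP-D3(BJ)/def2-SVP in the gas phase, in free energy (low modes after Grimme, 1 M), above the separated molecules.

Where, then, does the step lead?

The step has a -4.4 kcal/mol reaction energy at ωB97M-V/def2-TZVP//B3LYP-D3(BJ)/def2-SVP in the gas phase, in electronic energy, between the minima at the two ends of the path.

The step also has a 3.2 kcal/mol reaction energy at B3LYP-D3(BJ)/def2-SVP in the gas phase, in electronic energy, between the minima at the two ends of the path.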